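In `C[C:8](CCC#N)=[O+:3][BH3-:1]>>C[C@@H:8](CCC#N)[O:3][BH2:1]`, the bond to be made is H1-C8 and the bond to be broken is B1-H1. As drawn, from left to right, this step is a hydride shift from boron to carbon in the Lewis adduct of a borane and a carbonyl compound. The left side is a single molecule: a ketone whose oxygen, O3, is bonded to the boron atom B1. O3 carries a formal positive charge and B1 a formal negative charge. B1 has four neighbours: O3, H1 and two other hydrogens. The carbonyl carbon C8 is double-bonded to O3 and bears a methyl group and a two-carbon chain that ends in a cyano group. The right side is also a single molecule, an alkoxyborane with no formal charges. C8-O3 drops to a single bond. C8 carries four different groups, namely the former H1, O3, the methyl group and the chain, and is drawn as a stereocentre of defined configuration. B1 has three neighbours: O3 and two hydrogens. By reaction energy is meant the difference between the reactant and the product, each at its lowest located minimum; only the level of the energy changes: the geometries are those of B3LYP-D3(BJ)/def2-SVP; all energies are electronic energies in the gas phase. This step's reaction energy reads -36.9 kcal/mol at M06-2X/def2-TZVP and -34.8 kcal/mol at ωB97M-V/def2-TZVP, a shift of +2.1 kcal/mol. For this class (253 counted steps), the same change of level shifts the reaction energy by +2.2 kcal/mol in the median, by +1.8 kcal/mol to +2.6 kcal/mol in eight of ten; this step, one of those counted, lies inside that span. With a further step of this class in hand, the class's rule gives its reaction energy at ωB97M-V/def2-TZVP as the one at M06-2X/def2-TZVP plus 2.2 kcal/mol, with a margin of 0.4 kcal/mol, as far as that span reaches from the median; that margin is on the change of level alone. Applied to this step, the rule turns -36.9 kcal/mol into -34.7 kcal/mol (plus 2.2 kcal/mol), against -34.8 kcal/mol at ωB97M-V/def2-TZVP; 0.1 kcal/mol apart, inside the margin.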